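Among the bonds to be made and broken in `O=[C:8]1[O:9][CH2:2][C@H:5]1OC(F)(F)F>>O=[C:8]=[CH:5]OC(F)(F)F.[O:9]=[CH2:2]`, the drawing marks C5-C2 and O9-C8 as the ones that break. As drawn, from left to right, this step is a [2+2] cycloreversion of a beta-lactone to a ketene and a carbonyl compound. The reactant, `O=[C:8]1[O:9][CH2:2][C@H:5]1OC(F)(F)F`, is a four-membered lactone whose ring runs through the carbonyl carbon C8, the ring oxygen O9, the methylene carbon C2 and the methine carbon C5. C8 also carries the exocyclic carbonyl oxygen. C5 is a stereocentre and bears one hydrogen and the oxygen of a trifluoromethoxy group. The breaking bonds lie opposite each other in the ring and share no atom. The drawing joins no pair of atoms that stand apart in the reactant. In the ketene `O=[C:8]=[CH:5]OC(F)(F)F`, C5-C8 rises to a double bond, and C8 has two neighbours, C5 and its oxygen, where the reactant gave it three. C5 now has three neighbours, and the ketene holds no stereocentre. Every species as drawn is neutral. The second product is formaldehyde, `[O:9]=[CH2:2]`, in which C2-O9 rises to a double bond. Each barrier stands above the reactant at its lowest located minimum; all barriers rest on electronic energies from B3LYP-D3(BJ)/def2-SVP; the structures are the gas-phase ones throughout, and a solvent model is laid on them in single-point calculations. For this step the calculation gives a barrier of 55.7 kcal/mol in a conductor-like polarizable continuum model of acetonitrile and of 56.3 kcal/mol in the SMD (solvation model based on density) continuum model of acetonitrile: a change of +0.6 kcal/mol. Among the steps counted for the class, 167 in all, the shifts centre on a median of +0.5 kcal/mol, with eight of ten inside +0.3 kcal/mol to +0.8 kcal/mol; this step is one of the counted; it lies within that span. For a further step that belongs to this class, its barrier in the conductor-like model of acetonitrile plus 0.5 kcal/mol stands for the one in the SMD model of acetonitrile, in most cases within 0.3 kcal/mol, the farthest that the span runs from its median; the margin is as wide as the shift scatters in the class and says nothing of a model's accuracy; with 0.3 kcal/mol of margin on 0.5 kcal/mol, eight cases of ten share the sign of the shift, while its size runs from +0.3 kcal/mol to +0.8 kcal/mol. On the present step 55.7 kcal/mol plus 0.5 kcal/mol comes out at 56.2 kcal/mol, and the calculation in the SMD model of acetonitrile has 56.3 kcal/mol; the gap, 0.1 kcal/mol, lies inside the margin; the barrier in the conductor-like model of acetonitrile, left as it is, lies 0.6 kcal/mol from the value computed in the SMD model of acetonitrile.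

How often such an estimate holds was counted on some computed cases of the class; for further cases it may hold less often.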